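Let us look at the bonds to be made and broken. In `COC(=O)[C:4](/[CH:1]=[N:8]/C1CCC1)=[N+:3]=[N-:5]>>COC(=O)[c:4]1[cH:1][n:8](C2CCC2)[n:5][n:3]1` we have to make N8-N5, the link between the imine nitrogen and the terminal diazo nitrogen, and no bond is drawn as breaking. In the drawn structures, C1-C4 rises to a double bond, and N8-C1 and C4-N3 each drop to a single bond. C4 carries the ester group, N8 carries the cyclobutyl group, and neither group is touched. The drawn product has a five-membered ring holding three nitrogens and two carbons.

The step drawn here, read from left to right, is a ring closure of an alpha-diazoimine to a 1,2,3-triazole.

So we can ask how high the climb to the saddle point is. But when we say "the barrier", which energy do we mean, and counted from where? What becomes of the number when we change the kind of energy, the level or the medium?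

Before any number goes on the board, we fix our terms: the level is ωB97M-V/def2-TZVP//B3LYP-D3(BJ)/def2-SVP in the gas phase and the energies are given in electronic energy, unless something else is named; a barrier is counted from the reactant at its lowest located minimum. The climb comes out as a 9.8 kcal/mol barrier in electronic energy above the reactant at its lowest located minimum at ωB97M-V/def2-TZVP//B3LYP-D3(BJ)/def2-SVP in the gas phase.

Now we walk through the kinds of energy, one term at a time. Zero-point energy is the vibrational energy that a molecule retains even in its lowest vibrational state. With that term included, we write a 9.7 kcal/mol barrier in electronic energy with zero-point energy above the reactant at its lowest located minimum at ωB97M-V/def2-TZVP//B3LYP-D3(BJ)/def2-SVP in the gas phase. Enthalpy is next, and there the step has a 9.1 kcal/mol barrier in enthalpy above the reactant at its lowest located minimum at ωB97M-V/def2-TZVP//B3LYP-D3(BJ)/def2-SVP in the gas phase. For free energy, the calculation arrives at a 10.4 kcal/mol barrier in free energy (harmonic, 1 atm) above the reactant at its lowest located minimum at ωB97M-V/def2-TZVP//B3LYP-D3(BJ)/def2-SVP in the gas phase. Now the low modes get their own treatment, and our entry becomes a 10.3 kcal/mol barrier in free energy (low modes after Grimme, 1 atm) above the reactant at its lowest located minimum at ωB97M-V/def2-TZVP//B3LYP-D3(BJ)/def2-SVP in the gas phase. The standard state comes at the end of this column, where we note a 10.3 kcal/mol barrier in free energy (low modes after Grimme, 1 M) above the reactant at its lowest located minimum at ωB97M-V/def2-TZVP//B3LYP-D3(BJ)/def2-SVP in the gas phase. Its harmonic partner is a 10.4 kcal/mol barrier in free energy (harmonic, 1 M) above the reactant at its lowest located minimum at ωB97M-V/def2-TZVP//B3LYP-D3(BJ)/def2-SVP in the gas phase.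

Let us keep the geometries as they stand and turn to the level of theory. The barrier in electronic energy above the reactant at its lowest located minimum in the gas phase, always with the saddle point and the minima on both sides as optimised at B3LYP-D3(BJ)/def2-SVP, comes to 7.7 kcal/mol at B3LYP-D3(BJ)/def2-SVP, 11.5 kcal/mol at M06-2X/6-311+G(d,p), 8.4 kcal/mol at PBE0-D3(BJ)/def2-TZVP, 10.0 kcal/mol at ωB97X-D/def2-TZVP and 9.8 kcal/mol at ωB97M-V/def2-TZVP. We can take these one at a time against the level of the geometry. Set against B3LYP-D3(BJ)/def2-SVP, M06-2X/6-311+G(d,p)//B3LYP-D3(BJ)/def2-SVP raises the barrier, counted from the reactant at its lowest located minimum, by 3.8 kcal/mol, both in electronic energy in the gas phase. On the same footing, set against B3LYP-D3(BJ)/def2-SVP, ωB97X-D/def2-TZVP//B3LYP-D3(BJ)/def2-SVP raises the barrier, counted from the reactant at its lowest located minimum, by 2.3 kcal/mol, both in electronic energy in the gas phase. The third comparison on our board runs like this: set against B3LYP-D3(BJ)/def2-SVP, PBE0-D3(BJ)/def2-TZVP//B3LYP-D3(BJ)/def2-SVP moves the barrier, counted from the reactant at its lowest located minimum, by 0.7 kcal/mol, which counts as about the same, both in electronic energy in the gas phase.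

The continuum solvents come at the end of the list, two models for each of two solvents. Going from the gas phase to a conductor-like polarizable continuum model of acetonitrile at B3LYP-D3(BJ)/def2-SVP, in electronic energy, moves the barrier, counted from the reactant at its lowest located minimum, by 0.4 kcal/mol, which counts as about the same. With the second model, going from the gas phase to the SMD (solvation model based on density) continuum model of acetonitrile at B3LYP-D3(BJ)/def2-SVP, in electronic energy, moves the barrier, counted from the reactant at its lowest located minimum, by 0.9 kcal/mol, which counts as about the same. We turn to the other solvent, and going from the gas phase to a conductor-like polarizable continuum model of toluene at B3LYP-D3(BJ)/def2-SVP, in electronic energy, moves the barrier, counted from the reactant at its lowest located minimum, by 0.2 kcal/mol, which counts as about the same. With its second model, going from the gas phase to the SMD (solvation model based on density) continuum model of toluene at B3LYP-D3(BJ)/def2-SVP, in electronic energy, moves the barrier, counted from the reactant at its lowest located minimum, by 0.7 kcal/mol, which counts as about the same.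

Where does the step lead? The ring closure has a -17.2 kcal/mol reaction energy in electronic energy between the minima at the two ends of the path at B3LYP-D3(BJ)/def2-SVP in the gas phase. It also has a -21.7 kcal/mol reaction energy in electronic energy between the minima at the two ends of the path at ωB97M-V/def2-TZVP//B3LYP-D3(BJ)/def2-SVP in the gas phase.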